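The question: for the addition of the diene `C=CC(=C)OC` to the aldehyde `O=CC(F)F`, how high is the barrier on each of four paths, and how do their transition states differ?

All four paths start from these same two molecules, and all four end in a six-membered ring holding one oxygen atom. What differs is which end of the diene meets which end of the carbonyl group. With labels, the diene is `CO[C:5]([CH:6]=[CH2:3])=[CH2:8]`: the methoxy group stands on C5, and the two outer carbons are C3 and C8. The aldehyde is `FC(F)[CH:2]=[O:7]`: the difluoromethyl group stands on C2, and O7 is the carbonyl oxygen.

The para paths run as `CO[C:5]([CH:6]=[CH2:3])=[CH2:8].FC(F)[CH:2]=[O:7]>>CO[C:5]1=[CH:6][CH2:3][C@H:2](C(F)F)[O:7][CH2:8]1`. Here C3-C2 forms and C8-O7 forms. The meta paths run as `CO[C:5]([CH:6]=[CH2:3])=[CH2:8].FC(F)[CH:2]=[O:7]>>CO[C:5]1=[CH:6][CH2:3][O:7][C@@H:2](C(F)F)[CH2:8]1`. Here C8-C2 forms and C3-O7 forms. In both kinds of product as drawn, C5-C6 rises to a double bond, while C3-C6, C5-C8 and C2-O7 each drop to a single bond. Each pairing of ends comes as two paths with the same bonds, and these go by the names endo and exo. That gives endo para, exo para, endo meta and exo meta. Three things are open. How far has each new bond come at each transition state? Does the pairing of ends change the barrier? Does the name endo or exo change it?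

At each transition state the reacting atoms form a ring of six atoms. Bond orders are Wiberg bond orders in the IAO basis, at B3LYP-D3(BJ)/def2-SVP.

Begin with the para pair. The optimised structure has lengths of 1.95 Å for C3-C2 and 2.14 Å for C8-O7 at the transition state of the endo para path. In bond order, C3-C2 has covered 51% of the way to its product bond order, and C8-O7 has covered 32% of the way to its product bond order. Next comes lengths of 2.01 Å for C3-C2 and 2.09 Å for C8-O7 at the transition state of the exo para path. In bond order, C3-C2 has covered 49% of the way to its product bond order, and C8-O7 has covered 34% of the way to its product bond order.

Now the meta pair, where C2 meets C8 and O7 meets C3. The computed saddle point has lengths of 1.91 Å for C8-C2 and 2.26 Å for C3-O7 at the transition state of the endo meta path. In bond order, C8-C2 has covered 54% of the way to its product bond order, and C3-O7 has covered 24% of the way to its product bond order. Beside it stands lengths of 1.90 Å for C8-C2 and 2.27 Å for C3-O7 at the transition state of the exo meta path. In bond order, C8-C2 has covered 55% of the way to its product bond order, and C3-O7 has covered 24% of the way to its product bond order.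

With the four geometries in view, the energies can enter. The setting, unless another is named: electronic energy, ωB97M-V/def2-TZVP//B3LYP-D3(BJ)/def2-SVP, the gas phase, with a barrier measured from the separated molecules.

How high are the four barriers? In rising order of the barrier in electronic energy above the separated molecules at ωB97M-V/def2-TZVP//B3LYP-D3(BJ)/def2-SVP in the gas phase: the endo meta path, 15.7 kcal/mol, and the exo meta path, 16.1 kcal/mol, about the same; the endo para path, 23.7 kcal/mol, and the exo para path, 24.2 kcal/mol, about the same. For the two meta paths, the barrier in electronic energy above the separated molecules at ωB97M-V/def2-TZVP//B3LYP-D3(BJ)/def2-SVP in the gas phase of the exo meta path and that of the endo meta path lie 0.4 kcal/mol apart, which counts as about the same. The endo meta path and the exo meta path lie too close to name a winner.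

What does the pairing of ends do between the two endo paths? Here the barrier in electronic energy above the separated molecules at ωB97M-V/def2-TZVP//B3LYP-D3(BJ)/def2-SVP in the gas phase of the endo meta path lies 8.0 kcal/mol below that of the endo para path. Between the exo para path and the endo meta path, the barrier in electronic energy above the separated molecules at ωB97M-V/def2-TZVP//B3LYP-D3(BJ)/def2-SVP in the gas phase of the endo meta path lies 8.5 kcal/mol below that of the exo para path. The whole series spans a range of 8.5 kcal/mol between the lowest and the highest value of the barrier in electronic energy above the separated molecules at ωB97M-V/def2-TZVP//B3LYP-D3(BJ)/def2-SVP in the gas phase in the series.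

And the products on the two sides of the fork? In rising order of the reaction energy in electronic energy between the separate, relaxed molecules of the two sides at ωB97M-V/def2-TZVP//B3LYP-D3(BJ)/def2-SVP in the gas phase: the endo meta path, -34.4 kcal/mol, and the exo meta path, -34.4 kcal/mol, and the endo para path, -33.4 kcal/mol, and the exo para path, -33.4 kcal/mol, about the same.

That leaves the transition states themselves, one question at a time. Which new bond has come further on each path? On the para side, at the transition state of the endo para path, C8-O7 is less advanced than C3-C2. On the meta side, at the transition state of the endo meta path, C3-O7 is less advanced than C8-C2, and at the transition state of the exo meta path, C8-C2 is further along than C3-O7.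

Where along its path does each transition state stand? The transition state of the endo para path is central, and the transition state of the exo para path is central. The transition state of the endo meta path is early, and the transition state of the exo meta path is early.

For the meta pair, the calculation also has a barrier of 9.1 kcal/mol in electronic energy above the separated molecules at B3LYP-D3(BJ)/def2-SVP in the gas phase on the endo meta path and a barrier of 10.0 kcal/mol in electronic energy above the separated molecules at B3LYP-D3(BJ)/def2-SVP in the gas phase on the exo meta path. For the para pair, it has a barrier of 17.4 kcal/mol in electronic energy above the separated molecules at B3LYP-D3(BJ)/def2-SVP in the gas phase on the endo para path and a barrier of 17.0 kcal/mol in electronic energy above the separated molecules at B3LYP-D3(BJ)/def2-SVP in the gas phase on the exo para path.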